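`c1coc(-c2cc[c:4]([N:1]=[N+:9]=[N-:2])[n:7]c2)n1>>c1coc(-c2cc[c:4]3[n:1][n:9][n:2][n:7]3c2)n1`

`c1c[c:4]([N:1]=[N+:9]=[N-:2])[n:7]cc1C1CC1>>c1c[c:4]2[n:1][n:9][n:2][n:7]2cc1C1CC1`

One class holds both reactions shown: taken from left to right as drawn, either one is an azide-tetrazole ring closure.

Same in the oxazol-2-yl member and the cyclopropyl member: the reacting core. Left-hand side of each: one molecule, a pyridine ring with ring nitrogen N7 and, on the neighbouring ring carbon C4, an azide chain N1, N9, N2, joined to C4 through N1. N9 carries a formal plus charge and N2, at the end of the chain, a formal minus charge. Right-hand side of each: again one molecule, now with no formal charges drawn. A new five-membered ring is fused to the six-membered one. Its atoms are C4, N1, N9, N2 and N7. The new bond is N7-N2, and it closes that ring. No bond is gone.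

The one changed group: an oxazole ring, joined through the carbon between its oxygen and its nitrogen, in the oxazol-2-yl member; a three-membered carbon ring in the cyclopropyl member. On both sides of each reaction it stands on the same pyridine carbon, three ring bonds from C4 either way and two from N7. That carbon is neither one of the atoms whose bonds change nor bonded to one. The group stands further off.

Two reaction energies within 1.0 kcal/mol of each other are too close to call; otherwise the more negative one is named as the lower; the reaction energies compared are electronic ones, for the gas phase; either member's reaction energy is a difference between the reactant and the product, each at its lowest located minimum: right-hand side less left-hand side; the four numbers rest on the structures optimised at B3LYP-D3(BJ)/def2-SVP.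

At B3LYP/def2-SVP the oxazol-2-yl member shows a reaction energy of 2.9 kcal/mol, the cyclopropyl member one of 1.8 kcal/mol; the two differ by 1.1 kcal/mol, with the cyclopropyl member the lower.

Taken at B3LYP-D3(BJ)/def2-SVP, the reaction energy is 2.1 kcal/mol in the oxazol-2-yl member's case and 1.0 kcal/mol in the cyclopropyl member's; the difference comes to 1.1 kcal/mol, and the lower value belongs to the cyclopropyl member.

The difference, the cyclopropyl member's reaction energy less the oxazol-2-yl member's, is itself a reaction energy: that of a formal exchange, the cyclopropyl member's reaction run forwards and the oxazol-2-yl member's run backwards.

The oxazol-2-yl member's reaction energy shifts by -0.8 kcal/mol between B3LYP/def2-SVP and B3LYP-D3(BJ)/def2-SVP; the cyclopropyl member's shifts by -0.8 kcal/mol; the difference is -1.1 kcal/mol both times: unchanged to the tenth.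

Within the class (447 counted pairs from 391 reactions), by size, reaction energies shift by 0.7 kcal/mol in the median and differences change by 0.1 kcal/mol; eight in ten differences change by no more than 0.1 kcal/mol; ranking is possible at B3LYP/def2-SVP for 166 pairs: at B3LYP-D3(BJ)/def2-SVP the ranking comes out the same in 159, opposite in none, too close to call in 7; the pairs counted for the class include this pair.

On a further pair from this class, the difference at B3LYP/def2-SVP serves as the estimate at B3LYP-D3(BJ)/def2-SVP, to within 0.1 kcal/mol eight times out of ten; in 159 of the 166 ranked pairs the lower member stays the same; one reaction energy alone shifts by 0.7 kcal/mol in the median, at least double the 0.1 kcal/mol of a difference; the 0.1 kcal/mol reflects how the differences scatter, not how accurate either level is.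

The rule holds exactly here: the difference is the same to the tenth at both settings; the ranking is the same both times: the cyclopropyl member lies lower at B3LYP/def2-SVP and at B3LYP-D3(BJ)/def2-SVP.

How often such an estimate holds was counted on some computed cases of the class; for further cases it may hold less often.

On the same geometries the more reliable ωB97M-V/def2-TZVP gives reaction energies of -5.0 kcal/mol for the cyclopropyl member and -3.7 kcal/mol for the oxazol-2-yl member. In electronic energy each step is therefore downhill, not uphill.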